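`C/[N:5]=[N+:6](\C)[N-:8]C(=O)C(F)F.CS[C:3]#[CH:2]`

I read a set like this the way I read any new pairing of partners: what sits on the atoms that will react? Every member uses the same nitrogen chain, `C/[N:5]=[N+:6](\C)[N-:8]C(=O)C(F)F`. N5 carries a methyl group, the central N6 carries a methyl group and the formal plus charge, and N8 carries the formal minus charge and a difluoroacetyl group. The alkyne partner is terminal: C2 bears a hydrogen, and C3 bears the group that changes from member to member. In the methylthio member that partner is `CS[C:3]#[CH:2]`, and the whole reaction is drawn as `C/[N:5]=[N+:6](\C)[N-:8]C(=O)C(F)F.CS[C:3]#[CH:2]>>CS[C:3]1=[CH:2][N:8](C(=O)C(F)F)[N:6](C)[N:5]1C`.

Two bonds form, N5-C3 and N8-C2, and the reacting atoms make a ring of five atoms at the transition state. N5-N6 drops to a single bond, and C3-C2 goes from a triple bond as drawn to a double bond. The product, `CS[C:3]1=[CH:2][N:8](C(=O)C(F)F)[N:6](C)[N:5]1C`, has a ring of three nitrogens and two carbons, with the varied group on C3 and C3 bonded to N5.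

The other four alkynes are `[CH:2]#[C:3]C(F)F` for the difluoromethyl member, `[CH:2]#[C:3]C(F)(F)F` for the trifluoromethyl member, `[CH:2]#[C:3]Br` for the bromo member and `[CH:2]#[C:3]C` for the methyl member. Sorted by the atom attached to C3, the methylthio member puts sulfur there, the bromo member puts bromine there, and the other three put carbon there. Among those three, the difluoromethyl group has two fluorines, the trifluoromethyl group has three, and the methyl group has none.

The forecaster reasoned that a group pulling electrons out of the triple bond would lower the acceptor orbital of the alkyne and steady any charge building at C3. It reasoned that such a group would lower the barrier, and that a donor pushing density into the triple bond would raise it. The forecaster judged that the trifluoromethyl group would be the strongest acceptor with no lone pair to push back, and that it would give the lowest barrier. The difluoromethyl group should come next as a weaker version of the same effect. Bromine was expected to come behind the two fluorinated groups, since its lone pairs should donate somewhat into the alkyne. The forecaster judged that the methylthio group would be a stronger lone-pair donor, and that the methyl case alone would sit above it. The forecaster thought that the methyl group would be a pure weak donor with no capacity to steady charge at C3, and that it would have the highest barrier.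

For the energies that come next, unless something else is named, an energy here is an electronic energy at ωB97M-V/def2-TZVP on geometries from B3LYP-D3(BJ)/def2-SVP in the gas phase, and a barrier is counted from the separated molecules. Across the five alkynes, the blind forecast that the barriers would rise in the order the trifluoromethyl member, the difluoromethyl member, the bromo member, the methylthio member and the methyl member holds as far as the calculation tells them apart: in rising order of the barrier in electronic energy above the separated molecules at ωB97M-V/def2-TZVP//B3LYP-D3(BJ)/def2-SVP in the gas phase: the trifluoromethyl member, 7.3 kcal/mol; the difluoromethyl member, 8.6 kcal/mol; the bromo member, 11.5 kcal/mol; the methylthio member, 13.1 kcal/mol, and the methyl member, 13.9 kcal/mol, about the same. The series covers a range of 6.6 kcal/mol between the lowest and the highest value of the barrier in electronic energy above the separated molecules at ωB97M-V/def2-TZVP//B3LYP-D3(BJ)/def2-SVP in the gas phase in the series.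

Next comes the product side of each reaction: in rising order of the reaction energy in electronic energy between the separate, relaxed molecules of the two sides at ωB97M-V/def2-TZVP//B3LYP-D3(BJ)/def2-SVP in the gas phase: the bromo member, -67.0 kcal/mol, and the trifluoromethyl member, -66.8 kcal/mol, about the same; the difluoromethyl member, -65.7 kcal/mol; the methylthio member, -64.5 kcal/mol; the methyl member, -59.0 kcal/mol. Does the reaction energy go along with the barrier here?

Among the five members, in seven of the eight pairs that differ in both, the lower barrier in electronic energy above the separated molecules at ωB97M-V/def2-TZVP//B3LYP-D3(BJ)/def2-SVP in the gas phase goes with the lower reaction energy between the separate, relaxed molecules of the two sides, in the other one with the higher; in one further pair the barrier differs though the reaction energy does not.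

Now the two new bonds at the transition state. Across the five optimised structures, in rising order of the length of N8-C2 at the transition state: the difluoromethyl member, 2.09 Å, and the methylthio member, 2.10 Å, and the trifluoromethyl member, 2.11 Å, and the methyl member, 2.12 Å, about the same; the bromo member, 2.17 Å. Setting N5-C3 beside it for the two members with a lone-pair-free methyl or a sulfur on C3, N5-C3 at the transition state of the methylthio member, 2.18 Å, is longer than N8-C2, 2.10 Å, and N5-C3 at the transition state of the methyl member, 2.17 Å, is longer than N8-C2, 2.12 Å. In the fluorinated pair, N8-C2 at the transition state of the difluoromethyl member, 2.09 Å, is shorter than N5-C3, 2.20 Å, and N8-C2 at the transition state of the trifluoromethyl member, 2.11 Å, is shorter than N5-C3, 2.18 Å. With bromine on C3, N5-C3 at the transition state of the bromo member, 2.19 Å, and N8-C2, 2.17 Å, are about the same.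

For the progress of these two bonds, by bond order is meant the Wiberg bond order in the IAO basis, at B3LYP-D3(BJ)/def2-SVP. Across the set, the transition state is early in all five members. N5-C3 stands at 30% of its change in bond order at the transition state of the methyl member, and N8-C2 stands at 32% of its change in bond order. At the transition state of the methyl member, N8-C2 and N5-C3 are about equally far along. With sulfur in place, N5-C3 stands at 30% of its change in bond order at the transition state of the methylthio member, and N8-C2 stands at 33% of its change in bond order. N8-C2 and N5-C3 are about equally far along at the transition state of the methylthio member. Turning to bromine, N5-C3 stands at 29% of its change in bond order at the transition state of the bromo member, and N8-C2 stands at 28% of its change in bond order. At the transition state of the bromo member, N5-C3 and N8-C2 are about equally far along. For the two fluorinated alkynes, N5-C3 stands at 29% of its change in bond order at the transition state of the difluoromethyl member, and N8-C2 stands at 33% of its change in bond order. Last, N5-C3 stands at 28% of its change in bond order at the transition state of the trifluoromethyl member, and N8-C2 stands at 31% of its change in bond order.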